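`CN(C)C(=O)c1cc[c:2]([N:6]=[N+:9]=[N-:5])[n:4]c1`

The molecule is built on a six-membered ring with one nitrogen. The azide group stands on C2, and the ring nitrogen N4 is bonded directly to C2. The azide chain runs from N6, attached to C2, through N9 to the free end at N5. The dimethylamide group sits on the ring carbon across from C2. The step as drawn is `CN(C)C(=O)c1cc[c:2]([N:6]=[N+:9]=[N-:5])[n:4]c1>>CN(C)C(=O)c1cc[c:2]2[n:6][n:9][n:5][n:4]2c1`. The new N4-N5 bond forms and closes a ring through C2, N6, N9, N5 and N4, while the six-membered ring stays in place. The step drawn here, read from left to right, is an azide-tetrazole ring closure.

From the structures one would expect the lone pair on N4 to attack N5 once the azide has rotated towards it. The forecaster reasoned that the formal negative charge on N5 would resist that attack. It expected the azide to have to bend considerably as well, and it judged these two costs to set the height of the climb. The dimethylamide group should draw electron density out of the ring and should raise the barrier slightly. That group should also make the closed form a little less favourable. The forecaster argued that the new ring would gain stabilisation, and it thought that the loss of the azide's own stabilisation would come close to cancelling that gain. It concluded that the closed form would lie below the open azide.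

For what follows, unless something else is named, an energy here is an electronic energy at ωB97M-V/def2-TZVP on geometries from B3LYP-D3(BJ)/def2-SVP in the gas phase, and a barrier is counted from the reactant at its lowest located minimum. The calculation finds a barrier of 20.3 kcal/mol in electronic energy above the reactant at its lowest located minimum at ωB97M-V/def2-TZVP//B3LYP-D3(BJ)/def2-SVP in the gas phase. The blind forecast of 22.0 kcal/mol for the barrier in electronic energy above the reactant at its lowest located minimum at ωB97M-V/def2-TZVP//B3LYP-D3(BJ)/def2-SVP in the gas phase lies 1.7 kcal/mol over the calculated value and counts as a hit.

The path has a starting point of its own. Measured from there, the saddle point carries a barrier of 20.3 kcal/mol in electronic energy above the minimum at the reactant end of the path at ωB97M-V/def2-TZVP//B3LYP-D3(BJ)/def2-SVP in the gas phase.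

Other levels on the same geometries come next. With the saddle point and the minima on both sides kept as optimised at B3LYP-D3(BJ)/def2-SVP, the barrier in electronic energy above the reactant at its lowest located minimum in the gas phase comes to 20.7 kcal/mol at B3LYP-D3(BJ)/def2-SVP, 20.7 kcal/mol at B3LYP-D3(BJ)/def2-TZVP, 21.0 kcal/mol at PBE0-D3(BJ)/def2-SVP, 22.0 kcal/mol at ωB97X-D/def2-TZVP and 20.3 kcal/mol at ωB97M-V/def2-TZVP. Each of these can also be held against the level that supplied the geometries. Set against B3LYP-D3(BJ)/def2-SVP, B3LYP-D3(BJ)/def2-TZVP//B3LYP-D3(BJ)/def2-SVP moves the barrier, counted from the reactant at its lowest located minimum, by 0.1 kcal/mol, which counts as about the same, both in electronic energy in the gas phase. Next in the series, set against B3LYP-D3(BJ)/def2-SVP, PBE0-D3(BJ)/def2-SVP//B3LYP-D3(BJ)/def2-SVP moves the barrier, counted from the reactant at its lowest located minimum, by 0.2 kcal/mol, which counts as about the same, both in electronic energy in the gas phase. The remaining comparison reads differently in size: set against B3LYP-D3(BJ)/def2-SVP, ωB97X-D/def2-TZVP//B3LYP-D3(BJ)/def2-SVP raises the barrier, counted from the reactant at its lowest located minimum, by 1.3 kcal/mol, both in electronic energy in the gas phase.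

What remains is where the step leads. The closure carries a -3.6 kcal/mol reaction energy in electronic energy between the minima at the two ends of the path at ωB97M-V/def2-TZVP//B3LYP-D3(BJ)/def2-SVP in the gas phase. The same path also comes with a 2.0 kcal/mol reaction energy in electronic energy between the minima at the two ends of the path at B3LYP-D3(BJ)/def2-SVP in the gas phase. The calculation further holds a -3.7 kcal/mol reaction energy in electronic energy between the separate, relaxed molecules of the two sides at ωB97M-V/def2-TZVP//B3LYP-D3(BJ)/def2-SVP in the gas phase. The blind forecast of -4.0 kcal/mol for the reaction energy in electronic energy between the separate, relaxed molecules of the two sides at ωB97M-V/def2-TZVP//B3LYP-D3(BJ)/def2-SVP in the gas phase lies 0.3 kcal/mol under the calculated value and counts as a hit.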